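`N[C:9](N)=[CH2:7].C[CH2:6][CH2:3]O`

Two bonds have to form: C9-H3 and C7-H6. Two have to break: H3-C3 and H6-C6. I read the partners next. In `[CH2:7]=[C:9](N)N`, C9 carries both amino groups and is double-bonded to the methylene end C7. In `C[CH2:6][CH2:3]O`, C3 carries the hydroxyl group and its neighbour C6 carries the methyl group. So H3 has to pass from C3 to C9, and H6 has to pass from C6 to C7. C3-C6 rises to a double bond. C9-C7 drops to a single bond. That leaves the enol `C/[CH:6]=[CH:3]/O` and the saturated diamine `[CH3:7][CH:9](N)N`. I have one step here, and at its saddle point the reacting atoms form a ring of six atoms: C3, C6, H6, C7, C9 and H3.

Now I need a height for that saddle point. The level is B3LYP-D3(BJ)/def2-SVP in the gas phase and the energies are given in electronic energy, unless something else is named; a barrier is counted from the separated molecules. The saddle point and the minima on both sides were optimised at B3LYP-D3(BJ)/def2-SVP, and every other level here is a single point on those geometries. What does the dispersion term do to this barrier? What does M06-2X/def2-TZVP do to it? And what height stands at each level?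

I take the dispersion term now. In the calculation, at B3LYP-D3(BJ)/def2-SVP, in electronic energy, the D3(BJ) dispersion term lowers the barrier, counted from the separated molecules, by 6.3 kcal/mol. Next I step to the level with another functional and another basis set. In electronic energy in the gas phase, the change from B3LYP-D3(BJ)/def2-SVP to M06-2X/def2-TZVP//B3LYP-D3(BJ)/def2-SVP raises the barrier, counted from the separated molecules, by 10.9 kcal/mol.

I commit to the heights themselves now, with the geometry's own level at the head. With the saddle point and the minima on both sides kept as optimised at B3LYP-D3(BJ)/def2-SVP, the barrier in electronic energy above the separated molecules in the gas phase comes to 49.8 kcal/mol at B3LYP-D3(BJ)/def2-SVP, 56.1 kcal/mol at B3LYP/def2-SVP and 60.6 kcal/mol at M06-2X/def2-TZVP.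

One question is left: how do the separate molecules of the two sides stand in energy? I keep the same order of levels. The calculation arrives at a reaction energy in electronic energy between the separate, relaxed molecules of the two sides at B3LYP-D3(BJ)/def2-SVP in the gas phase that comes to 4.8 kcal/mol. Beside it I write a reaction energy in electronic energy between the separate, relaxed molecules of the two sides at B3LYP/def2-SVP//B3LYP-D3(BJ)/def2-SVP in the gas phase that comes to 4.7 kcal/mol. Then I note a reaction energy in electronic energy between the separate, relaxed molecules of the two sides at M06-2X/def2-TZVP//B3LYP-D3(BJ)/def2-SVP in the gas phase that comes to 4.7 kcal/mol.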